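The bonds to hydrogen that have to be made and broken in `COC[NH2+:6][BH3-:5].C/[N:2]=[CH:3]/CC(F)F>>COC[NH:6][BH2:5].C[NH:2][CH2:3]CC(F)F` are these: H6-N2 and H5-C3 form, H6-N6 and B5-H5 break. As drawn, from left to right, this step is a transfer of two hydrogens from an amine borane to an imine. The amine borane `[BH3-:5][NH2+:6]COC` carries a methoxymethyl group on N6, and N6 is joined to B5. N6 bears two hydrogens, one of them H6, and a formal positive charge. B5 bears three hydrogens, one of them H5, and a formal negative charge. The imine `C/[N:2]=[CH:3]/CC(F)F` has a double bond between N2 and C3. N2 bears a methyl group; C3 bears one hydrogen and a methylene group, and that methylene carbon is joined to a carbon with two fluorines. The atoms that receive hydrogen, N2 and C3, are the two ends of that double bond, and the atoms that give it up, N6 and B5, are directly bonded. C3-N2 drops to a single bond. In the amine `C[NH:2][CH2:3]CC(F)F`, N2 now bears the former H6, and C3 bears the former H5 as a second hydrogen. In the neutral product `[BH2:5][NH:6]COC`, N6 bears one hydrogen and B5 two, and neither atom carries a formal charge. In the steps of this class two molecules meet at the saddle point; either barrier is a height above the separated molecules; energies, harmonic frequencies and geometries are from B3LYP-D3(BJ)/def2-SVP, each gas ideal, 1 atm, 298.15 K. To reach a free energy of activation the electronic barrier is corrected for zero-point energy, for thermal enthalpy and, through minus the temperature times its change, for entropy. This step's barrier is 5.4 kcal/mol in electronic energy and 16.9 kcal/mol in free energy: a correction of +11.5 kcal/mol. The entropy term alone comes to +13.7 kcal/mol: at the saddle point two molecules move as one unit, and free motion has turned into vibration. Four in five of 122 counted steps of the class show a correction from +9.2 kcal/mol to +11.7 kcal/mol, median +10.4 kcal/mol; this step's correction lies inside that range. The rule to carry over: electronic barrier plus 10.4 kcal/mol gives the barrier in free energy, within 1.3 kcal/mol for at least four in five counted steps. Here: 5.4 kcal/mol plus 10.4 kcal/mol makes 15.8 kcal/mol, against 16.9 kcal/mol computed: 1.1 kcal/mol apart, inside the margin. B3LYP-D3(BJ)/def2-SVP puts this step's electronic barrier too low: on the same geometries ωB97M-V/def2-TZVP gives 13.5 kcal/mol.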